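One bond has to be made and one broken in `C[Se@@:9](=[O:4])[CH2:7]/[CH:5]=[CH:6]/C1CCCC1>>C[Se:9][O:4][C@@H:6](C1CCCC1)[CH:5]=[CH2:7]`: C6-O4 forms and C7-Se9 breaks. The reactant is an open chain around selenium: Se9 bears a methyl group, the doubly bonded oxygen O4 and the methylene carbon C7, and it is a stereocentre as drawn. C7 is joined to C5, and C5 carries a trans double bond to C6. Beyond its hydrogen, C6 bears a cyclopentyl group, and C5 and C7 bear hydrogens alone. O4 and C6 are the two ends of a chain of five atoms, O4, Se9, C7, C5 and C6, and the new bond closes this chain into the ring of five atoms of the transition state. Along that ring, C5-C7 rises to a double bond, C6-C5 drops to a single bond and Se9-O4 drops to a single bond. In the product, C6 is the stereocentre, bonded to O4 and to the new vinyl group of C5 and C7, and Se9 bears the methyl group and O4 alone, through two single bonds. As drawn, this reaction is a [2,3]-sigmatropic rearrangement of an allylic sulfoxide or selenoxide (the Mislow-Evans type); a card (the numbers of one class's reactions, counted together) of that class is counted over 33 such reactions that we have computed ourselves; without exception they start from allyl methyl selenoxide, or an allyl methyl selenoxide with a group on the middle carbon or an (E) group on the far end carbon of the allyl part. At ωB97M-V/def2-TZVP//B3LYP-D3(BJ)/def2-SVP in the gas phase, all energies are electronic; a barrier counts from the minimum at the reactant end of the path. Eight of ten barriers of the card lie between 14.9 kcal/mol and 19.0 kcal/mol; the median is 16.5 kcal/mol. Tried on its own members, each left out in turn, the median of the others misses the calculated barrier by 1.3 kcal/mol on the mean; 82% of these estimates lie within two kcal/mol. This reaction's own estimate, made without it, is 16.6 kcal/mol. 15.1 kcal/mol is the barrier from this reaction's own calculation. That lies inside the span of the card's middle eight tenths. By 1.5 kcal/mol the estimate is too high: a miss about as large as the card's mean error, 1.3 kcal/mol. At the saddle point, C6-O4 measures 2.06 Å to 2.15 Å in eight of ten of the card's reactions, 2.12 Å by the card's estimate and 2.14 Å in the calculation; C7-Se9 measures 2.42 Å to 2.60 Å in eight of ten of the card's reactions, 2.51 Å by the card's estimate and 2.50 Å in the calculation.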